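Start from the groups on and beside the reacting atoms in `CN1[CH2:7][C:3](c2ccc(Cl)cc2)=[C:8](C)[CH2:9]1>>Cn1[cH:7][c:3](-c2ccc(Cl)cc2)[c:8](C)[cH:9]1.[H][H]`.

The step drawn here, read from left to right, is a loss of dihydrogen from a five-membered ring (a 1,4-elimination across the ring).

What stands on the left? One molecule, `C[C:8]1=[C:3](c2ccc(Cl)cc2)[CH2:7]N(C)[CH2:9]1`, whose ring holds a single nitrogen, and that nitrogen carries a methyl group. Which atoms react? The two methylene carbons of the ring, C7 and C9, which flank the nitrogen. Each has two hydrogens as drawn: on C7 you find one that we will call H7 and its partner, on C9 one that we will call H9 and its partner. You can see that H7 and H9 start on different carbons, with the nitrogen between those carbons. What stands next to the methylene carbons on their other side? C3 bears a para-chlorophenyl group and C8 bears a methyl group, and the ring's one double bond runs between C3 and C8.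

What stands on the right? Two molecules: the pyrrole `Cc1cn(C)cc1-c1ccc(Cl)cc1` and dihydrogen, `[H][H]`.

Which bonds change? H7-H9 is the new bond, joining the two named hydrogens. H7-C7 breaks, and C9-H9 breaks. Inside the ring, C7-C3 rises to a double bond, C8-C9 rises to a double bond, and C3-C8 drops to a single bond. What is left on C7 and C9? One hydrogen on each, the unnamed one.

Throughout this class one molecule becomes two; the geometries, the harmonic frequencies and the energies all come from one level, B3LYP-D3(BJ)/def2-SVP in the gas phase; for both reaction energies the reactant side's energy is taken off the product side's: a difference between the separate, relaxed molecules of the two sides. The correction of this step is -7.6 kcal/mol: its reaction energy is 6.0 kcal/mol in electronic energy and -1.6 kcal/mol with zero-point energy. Zero-point energy is what vibrations hold even at absolute zero; where one molecule splits, some of its vibrations turn into translation and rotation of the two parts, which takes from the product side's zero-point energy. Class aside, over 8,144 computed steps in which one molecule becomes two, none larger than 24 non-hydrogen atoms, the corrections centre on a median of -3.8 kcal/mol, with four in five between -5.0 kcal/mol and -2.4 kcal/mol; for a step whose class is not counted, that gives: electronic reaction energy less 3.8 kcal/mol, margin 1.4 kcal/mol. For the 210 steps counted in this class alone the correction has a median of -7.7 kcal/mol and spans -8.9 kcal/mol to -7.6 kcal/mol in four cases of five; this step lies at the upper end of that range. The finer rule puts the reaction energy with zero-point energy of a further step of the class at its electronic reaction energy less 7.7 kcal/mol, margin 1.2 kcal/mol, as far as that range reaches from the median; a margin here is on the correction alone, not on the reaction energy's own accuracy. Worked on this step, the rule by the count of molecules gives 2.2 kcal/mol; computed: -1.6 kcal/mol; 3.8 kcal/mol apart, outside the count's margin of 1.4 kcal/mol. By the class's median, 6.0 kcal/mol less 7.7 kcal/mol, the estimate for this step is -1.7 kcal/mol: a gap of 0.1 kcal/mol to the computed -1.6 kcal/mol, inside the class's margin of 1.2 kcal/mol; the nearer estimate is the class's.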